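`CS[CH:6]=[C:9]=O.CC(C)(C)OC[CH:1]=[O:5]>>CS[C@H:6]1[C:9](=O)[O:5][C@H:1]1COC(C)(C)C`

`CS[CH:6]=[C:9]=O.COC(=O)OC[CH:1]=[O:5]>>COC(=O)OC[C@@H:1]1[C@H:6](SC)[C:9](=O)[O:5]1`

Read from left to right, both reactions drawn here are of one class: each is a [2+2] cycloaddition of a ketene with a carbonyl compound to a beta-lactone.

One group separates the two structures: the tert-butoxy member has a tert-butoxy group on the aldehyde where the methoxycarbonyloxy member has a methoxycarbonyloxy group. In both, this group is attached through its oxygen to the methylene carbon of the aldehyde, and that methylene carbon is bonded to C1, so the group stands on an atom next to a reacting atom and on no reacting atom itself. The tert-butoxy group ends in a carbon with three methyl groups; the methoxycarbonyloxy group ends in a carbonyl carbon that bears a methoxy group. The other partner is the same in both members: a ketene whose terminal carbon C6 carries a hydrogen and a methylthio group and whose central carbon C9 carries the ketene oxygen. The aldehyde contributes its carbonyl carbon C1 and carbonyl oxygen O5. In both reactions C6-C1 forms and C9-O5 forms. C6-C9 drops to a single bond, and C1-O5 drops to a single bond. Each product is a beta-lactone, a four-membered ring of three carbons and one oxygen. In that ring, C9 is the carbonyl carbon, C6 keeps the methylthio group, and C1 holds the side chain of methylene and changed group.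

Gaps of 1.0 kcal/mol or less are left uncalled; no structure is optimised anew for either level: the geometries are those of B3LYP-D3(BJ)/def2-SVP; the kind of energy and the medium stay the same throughout: electronic energy, in the gas phase; both members' barriers are counted from the separated molecules. The barriers at B3LYP-D3(BJ)/def2-SVP are 14.9 kcal/mol for the tert-butoxy member and 15.5 kcal/mol for the methoxycarbonyloxy member: the two lie 0.6 kcal/mol apart, too close to call. The tert-butoxy member comes to a barrier of 18.7 kcal/mol at B3LYP-D3(BJ)/def2-TZVP, the methoxycarbonyloxy member to one of 20.0 kcal/mol: the two lie 1.3 kcal/mol apart, and the tert-butoxy member has the lower barrier. The barriers move by +3.8 kcal/mol for the tert-butoxy member and by +4.5 kcal/mol for the methoxycarbonyloxy member between B3LYP-D3(BJ)/def2-SVP and B3LYP-D3(BJ)/def2-TZVP; the methoxycarbonyloxy member's barrier less the tert-butoxy member's makes a gap of +0.6 kcal/mol before the change and of +1.3 kcal/mol after, a move of 0.7 kcal/mol. Taking the counted pairs of the class together, 461 pairs of 357 reactions, a single barrier moves by a median of 2.8 kcal/mol, the gap of a pair by a median of 0.4 kcal/mol, signs left aside; eight of ten gaps stay within 0.8 kcal/mol; of the 338 pairs whose gap is called at B3LYP-D3(BJ)/def2-SVP, the order at B3LYP-D3(BJ)/def2-TZVP is the same in 323, the reverse in none and too close to call in 15; the count takes in this pair too. When a further pair of the class is taken up, what the gap is at B3LYP-D3(BJ)/def2-SVP serves as the estimate at B3LYP-D3(BJ)/def2-TZVP, and eight of ten stay within 0.8 kcal/mol of that; a single barrier is another matter: its median move, 2.8 kcal/mol, is at least twice the gap's, 0.4 kcal/mol; the 0.8 kcal/mol comes from the spread of the gaps' moves and says nothing of the error of either level. The gap of this pair moves by 0.7 kcal/mol, which lies within the 0.8 kcal/mol that covers eight cases of ten; and an order that cannot be called at B3LYP-D3(BJ)/def2-SVP is called at B3LYP-D3(BJ)/def2-TZVP: the lower barrier is the tert-butoxy member's.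

How often such an estimate holds was counted on some computed cases of the class; for further cases it may hold less often.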